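The forecaster's first thought, on seeing the two structures side by side, would be of a three-atom unit adding across a double bond to close a ring. Let us put them on the board before we follow that thought: partner A is `C=CC[N+:9](=[CH2:8])[O-:1]`, which bears O1, C8 and N9, and partner B is `C/[CH:6]=[CH:4]/OC`, which bears C4 and C6. In the drawn product `C=CC[N:9]1[CH2:8][C@H:4](OC)[C@@H:6](C)[O:1]1` the ring has five members, the nitrogen keeps its allyl group, and the methoxy and methyl groups stand on neighbouring ring carbons. C8-C4 forms and O1-C6 forms, and that is all the drawing asks for in new bonds.

Now the reasoning from the structures alone. The forecaster reasoned that the methoxy group would push the alkene's reactivity toward the methyl-bearing carbon. It reasoned that the carbon end of the three-atom unit would be the electrophilic one. The forecaster judged the pairing drawn here to be the less welcome of the two possible orientations, so it expected the carbon-carbon bond to pay for a poorer orbital match. The barrier should then sit somewhat above that of an ordinary case with a simple terminal alkene, the forecaster thought, once the cost of bringing two molecules together is counted in. For the geometry, the forecaster expected the carbon-carbon contact to be the shorter one, because the alkene would donate toward the electrophilic carbon. The oxygen-carbon contact was expected to be the longer one. The forecaster reasoned that neither reactant would be strongly activated, so that bond making at the saddle point should be limited. Its guess for the position of the transition state was early.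

We turn to the optimised saddle point. The reacting atoms form a ring of five atoms there, in the exo arrangement, and the vibrational analysis returns a single imaginary frequency of 437i cm-1. Endo and exo go by the alkene's methyl group here, and not by its ether group. We take the carbon-carbon contact to begin with, and the structure has C8-C4 measuring 2.15 Å at the transition state. The forecast of 2.15 Å for C8-C4 was exactly right, which counts as a hit. On the other side of the ring we find O1-C6 measuring 2.13 Å. For this contact, the forecast of 2.35 Å for O1-C6 was 0.22 Å too long. For scale, the finished ring shows C8-C4 measuring 1.54 Å at the product end of the path and O1-C6 measuring 1.45 Å.

How far have the bonds come in electronic terms? A word on conventions: bond orders are Wiberg bond orders in the IAO basis and charges are IAO charges, at B3LYP-D3(BJ)/def2-SVP. At the saddle point C8-C4 has covered 41% of the way to its product bond order at the transition state, and O1-C6 has covered 36% of the way to its product bond order. The average is worth writing next to them: the two forming bonds have made 39% of their change in bond order on average. Regarding where that puts the saddle point on the way from reactants to product, the blind forecast that the transition state would be early holds: the transition state is early. We also note a synchronicity of 0.93 at the transition state, and along the path the bonds change in one stage.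

What does the flow of charge between the two molecules look like? In the frontier orbitals, the gap from the HOMO of partner A to the LUMO of partner B at B3LYP-D3(BJ)/def2-SVP, 6.9 eV, is larger than the gap from the HOMO of partner B to the LUMO of partner A at B3LYP-D3(BJ)/def2-SVP, 5.2 eV. Between the fragments, partner B has given up 0.06 e of charge at the transition state.

Then the energies, and here we need the convention on the board: the level is ωB97M-V/def2-TZVP//B3LYP-D3(BJ)/def2-SVP in the gas phase and the energies are given in free energy (low modes after Grimme, 1 M), unless something else is named; a barrier is counted from the separated molecules. We begin with the anatomy of the climb in electronic terms, where the 15.9 kcal/mol of electronic energy to distort partner A, the 12.2 kcal/mol of electronic energy to distort partner B and the electronic interaction energy of -18.9 kcal/mol between them add up to the barrier of 9.2 kcal/mol in electronic energy above the separated molecules at B3LYP-D3(BJ)/def2-SVP in the gas phase. The product side comes next, and the calculation gives a reaction energy of -19.0 kcal/mol in free energy (low modes after Grimme, 1 M) between the separate, relaxed molecules of the two sides at ωB97M-V/def2-TZVP//B3LYP-D3(BJ)/def2-SVP in the gas phase. A continuum around the molecules has its say as well: going from the gas phase to the SMD (solvation model based on density) continuum model of toluene at B3LYP-D3(BJ)/def2-SVP, in electronic energy, raises the barrier, counted from the separated molecules, by 1.6 kcal/mol. In the other medium, going from the gas phase to the SMD (solvation model based on density) continuum model of acetonitrile at B3LYP-D3(BJ)/def2-SVP, in electronic energy, raises the barrier, counted from the separated molecules, by 2.5 kcal/mol. That leaves the height of the saddle point itself, for which we obtain a barrier in free energy (low modes after Grimme, 1 M) above the separated molecules at ωB97M-V/def2-TZVP//B3LYP-D3(BJ)/def2-SVP in the gas phase that comes to 27.4 kcal/mol. Set against that number, the blind forecast of 24.5 kcal/mol for the barrier in free energy (low modes after Grimme, 1 M) above the separated molecules at ωB97M-V/def2-TZVP//B3LYP-D3(BJ)/def2-SVP in the gas phase was 2.9 kcal/mol too low.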